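Reading the groups off `C1COC(/[N:4]=[CH:3]/[CH:5]=[N+:7]=[N-:8])O1>>C1COC([n:4]2[n:8][n:7][cH:5][cH:3]2)O1`: N4, the imine nitrogen, carries a five-membered dioxolane ring through its acetal carbon, the ring carbon between the two oxygens, and the diazo group sits on C5, right next to C3. The step drawn here, read from left to right, is a ring closure of an alpha-diazoimine to a 1,2,3-triazole. Worth pinning down the reactant: N4 is double-bonded to C3, C3 and C5 each bear one hydrogen, and a single bond joins C3 to C5. In the diazo group, N7 has the formal plus charge and double bonds to both C5 and N8, while the terminal N8 has the formal minus charge. The open chain runs N4, C3, C5, N7, N8, with the two nitrogens N4 and N8 at its ends. The new bond N4-N8 closes the five-membered ring of `[cH:5]1[cH:3][n:4](C2OCCO2)[n:8][n:7]1`, and the formal charges are gone there. N4 ends up with three neighbours: C3, N8 and the acetal carbon. As drawn, N4-C3 drops to a single bond. C3-C5 rises to a double bond, and C5-N7 drops to a single bond. Barriers are heights above the minimum at the reactant end of the path; a solvent model enters by single points alone, on the geometries optimised in the gas phase; the barriers told here are electronic energies, all at B3LYP-D3(BJ)/def2-SVP. This step has a barrier of 8.0 kcal/mol in the gas phase and one of 9.1 kcal/mol in a conductor-like polarizable continuum model of acetonitrile: the change of medium shifts the barrier by +1.1 kcal/mol. Across the 39 steps counted in this class, the shifts centre on a median of +0.8 kcal/mol, with eight of ten inside +0.7 kcal/mol to +1.0 kcal/mol; this step is one of the counted; it lies above that span. Where a further step of this class comes in, add 0.8 kcal/mol to its barrier in the gas phase to estimate the one in the conductor-like model of acetonitrile; the margin that goes with the estimate is 0.2 kcal/mol, the farthest that the span runs from its median; the margin speaks of the shift alone and leaves open whether the continuum model is right. This step's barrier by the rule is 8.0 kcal/mol plus 0.8 kcal/mol, which is 8.8 kcal/mol; in the conductor-like model of acetonitrile the calculation finds 9.1 kcal/mol, so that 0.3 kcal/mol lies between the two, outside the margin; had nothing been added, 1.1 kcal/mol would lie between the two.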